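The two reactions are the methyl member, `C[C@H]1C[C@:6]2(C)[N:1]=[CH:4][C@H:7]1[N:5]=[N:9]2>>C[C@H]1C[C:6](C)=[N:1][CH:4]=[CH:7]1.[N:5]#[N:9]`, and the acetoxy member, `CC(=O)O[C@@H]1C[C@@:6]2(C)[N:1]=[CH:4][C@@H:7]1[N:5]=[N:9]2>>CC(=O)O[C@@H]1C[C:6](C)=[N:1][CH:4]=[CH:7]1.[N:5]#[N:9]`. The two reactions drawn here belong to one class: read from left to right, each is a retro-Diels-Alder loss of dinitrogen from the bridged adduct of an azine and an alkene or allene.

What stays the same in the methyl member and the acetoxy member is the bicyclic core: eight ring atoms, with C6 and C7 as the bridgeheads. Three bridges of two atoms each join them: N1 and C4, N9 and N5, and two saturated carbons. C6 carries a methyl group in both reactants, and neither reactant has a formal charge. In each reaction C6-N9 and N5-C7 break, and no bond forms between atoms that were unbonded. C6-N1 rises to a double bond, C7-C4 rises to a double bond, and C4-N1 drops to a single bond, while N9-N5 is drawn as a triple bond on the product side. The one group that is changed stands on the saturated bridge carbon bonded to C7: a methyl group in the methyl member, an acetoxy group attached through its ester oxygen in the acetoxy member. That carbon is next to C7, one bond from a reacting atom; a methylene carbon links it to C6. The products are dinitrogen, from N5 and N9, and a six-membered ring of C6, N1, C4, C7 and the two bridge carbons, with the changed group still in its place.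

Both members' barriers are counted from the reactant at its lowest located minimum; two barriers that lie 1.0 kcal/mol or less apart count as too close to call; the numbers compared are barriers at B3LYP-D3(BJ)/def2-SVP in the gas phase; the geometries come from B3LYP-D3(BJ)/def2-SVP for both kinds of energy, the harmonic frequencies from the same level; the free energies are for 298.15 K, each molecule taken as an ideal gas at 1 atm. The methyl member comes to a barrier of 7.5 kcal/mol in electronic energy, the acetoxy member to one of 6.3 kcal/mol: the acetoxy member has the lower barrier, by 1.2 kcal/mol. In free energy one finds a barrier of 5.3 kcal/mol for the methyl member and of 4.2 kcal/mol for the acetoxy member; between the two lies a gap of 1.1 kcal/mol, the acetoxy member being the lower. With the change of the kind of energy the methyl member's barrier moves by -2.2 kcal/mol and the acetoxy member's by -2.1 kcal/mol; with its sign, as the acetoxy member's barrier less the methyl member's, the gap reads -1.2 kcal/mol and then -1.1 kcal/mol: a move of 0.1 kcal/mol. For the 416 pairs counted in this class, which 385 reactions make up, the median size of a barrier's move is 2.2 kcal/mol, that of a gap's move 0.1 kcal/mol; 0.3 kcal/mol or less is the move of eight gaps in ten; taken over the 71 pairs whose gap is called in electronic energy: the same order in free energy in 44, the other order in none, too close to call in 27; the class's count takes in this pair too. Where a further pair of the class comes in, the gap in free energy is usually found within 0.3 kcal/mol of the gap in electronic energy; a barrier by itself moves by 2.2 kcal/mol in the median, at least twice as far as a gap (0.1 kcal/mol); how true the harmonic treatment is lies outside these numbers. Here the gap moves by 0.1 kcal/mol, which is within the allowance of 0.3 kcal/mol; and the order stands: the lower barrier is the acetoxy member's in electronic energy and in free energy.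

How often such an estimate holds was counted on some computed cases of the class; for further cases it may hold less often.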